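Let us put the step on the board: `C/[N:3]=[N+:5](\C)[N-:2]C(=O)C(F)(F)F.c1coc([C:1]#[CH:4])c1>>C[N:3]1[N:5](C)[N:2](C(=O)C(F)(F)F)[CH:4]=[C:1]1c1ccco1`. Two bonds form, N3-C1 and N2-C4. The drawing shows no bond that breaks outright. N3-N5 drops to a single bond, and C1-C4 is drawn triple on the left and double on the right.

Now we read the partners. In `C/[N:3]=[N+:5](\C)[N-:2]C(=O)C(F)(F)F` the nitrogens N3, N5 and N2 are bonded in a chain, with the formal plus charge on N5 and the formal minus charge on N2. N3 and N5 each carry a methyl group, and N2 carries the trifluoroacetyl group. In `[CH:4]#[C:1]c1ccco1` the furan ring stands on C1, and C4 carries the hydrogen. So N3 joins the carbon with the furan ring, and N2 joins the carbon with the hydrogen. In the product, N3, N5, N2, C4 and C1 make up a ring of five atoms.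

The step drawn here, read from left to right, is a 1,3-dipolar cycloaddition of an azimine to an alkyne.

At the saddle point the reacting atoms form a ring of five atoms. That saddle point and the minima on both sides are optimised at B3LYP-D3(BJ)/def2-SVP, and every other level is a single point on those geometries. We have three questions for the board. How high is the barrier at the level of the geometry? What does each of the other levels do to that number? And what reaction energy does each level give?

Before we write any number, we fix the convention: unless something else is named, an energy here is an electronic energy at B3LYP-D3(BJ)/def2-SVP in the gas phase, and a barrier is counted from the separated molecules. We take the levels by their names, one functional after another, and we begin with the shifts.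

Going from B3LYP-D3(BJ)/def2-SVP to B3LYP/6-31G(d)//B3LYP-D3(BJ)/def2-SVP, in electronic energy in the gas phase, raises the barrier, counted from the separated molecules, by 8.7 kcal/mol. Next on the board, going from B3LYP-D3(BJ)/def2-SVP to ωB97M-V/def2-TZVP//B3LYP-D3(BJ)/def2-SVP, in electronic energy in the gas phase, raises the barrier, counted from the separated molecules, by 6.2 kcal/mol. For the third of these levels, going from B3LYP-D3(BJ)/def2-SVP to ωB97X-D/def2-TZVP//B3LYP-D3(BJ)/def2-SVP, in electronic energy in the gas phase, raises the barrier, counted from the separated molecules, by 8.7 kcal/mol.

Now the barriers themselves, in a column. We head it with a 5.3 kcal/mol barrier in electronic energy above the separated molecules at B3LYP-D3(BJ)/def2-SVP in the gas phase. Beneath that we write a 14.0 kcal/mol barrier in electronic energy above the separated molecules at B3LYP/6-31G(d)//B3LYP-D3(BJ)/def2-SVP in the gas phase. Then comes an 11.5 kcal/mol barrier in electronic energy above the separated molecules at ωB97M-V/def2-TZVP//B3LYP-D3(BJ)/def2-SVP in the gas phase. The column closes with a 14.0 kcal/mol barrier in electronic energy above the separated molecules at ωB97X-D/def2-TZVP//B3LYP-D3(BJ)/def2-SVP in the gas phase.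

A second column takes the two ends of the step, in the same order. At its head stands a -66.3 kcal/mol reaction energy in electronic energy between the separate, relaxed molecules of the two sides at B3LYP-D3(BJ)/def2-SVP in the gas phase. Under it we put a -56.8 kcal/mol reaction energy in electronic energy between the separate, relaxed molecules of the two sides at B3LYP/6-31G(d)//B3LYP-D3(BJ)/def2-SVP in the gas phase. The next entry is a -63.3 kcal/mol reaction energy in electronic energy between the separate, relaxed molecules of the two sides at ωB97M-V/def2-TZVP//B3LYP-D3(BJ)/def2-SVP in the gas phase. The last line of the board carries a -61.9 kcal/mol reaction energy in electronic energy between the separate, relaxed molecules of the two sides at ωB97X-D/def2-TZVP//B3LYP-D3(BJ)/def2-SVP in the gas phase.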